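`CC(=O)[N-:5]/[N+:4](C)=[N:1]/C(F)F.CC(=O)[C:7]#[CH:2]`

An acetyl group on N5, a methyl group on N4 and a difluoromethyl group on N1 sit along the nitrogen chain of the left-hand molecule, while the alkyne has an acetyl group on C7 and a single hydrogen on C2: `CC(=O)[N-:5]/[N+:4](C)=[N:1]/C(F)F.CC(=O)[C:7]#[CH:2]>>CC(=O)[N:5]1[N:4](C)[N:1](C(F)F)[C:7](C(C)=O)=[CH:2]1`.

The step drawn here, read from left to right, is a 1,3-dipolar cycloaddition of an azimine to an alkyne.

The left side holds two separate molecules. The azimine is an open chain of three nitrogens in the order N5, N4, N1, with a formal negative charge on N5, a formal positive charge on N4, and a double bond between N4 and N1. The two fluorines of its difluoromethyl group share one carbon with a hydrogen. The alkyne partner is a small ketone whose carbonyl carbon is bonded directly to C7, one end of the triple bond C7-C2.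

The right side holds one neutral molecule, built on a ring of five atoms: three nitrogens in a row and two carbons. Two new bonds close that ring. N1-C7 forms at one end of the nitrogen chain, joining the nitrogen with the difluoromethyl group to the carbon with the acetyl group. N5-C2 forms at the other end, joining the acetylated nitrogen to the carbon with the hydrogen. No pair of bonded atoms comes apart in this step. N1-N4 drops to a single bond, and the triple bond C7-C2 becomes the double bond of the ring. The two acetyl groups now stand on ring atoms N5 and C7, with C2 between them. The formal charges are gone, and each ring nitrogen carries three single bonds.

All energies are electronic energies in the gas phase; the two levels differ in how the energy is computed, not in the structures: the geometries are those of B3LYP-D3(BJ)/def2-SVP; reaction energies are differences between the separate, relaxed molecules of the two sides. The reaction energy of this step is -67.0 kcal/mol at B3LYP/def2-SVP, -75.7 kcal/mol at B3LYP-D3(BJ)/def2-SVP: a shift of -8.7 kcal/mol. Among the 413 steps counted for this class, shifts run from -9.8 kcal/mol to -6.8 kcal/mol in eight cases of ten, with a median of -8.1 kcal/mol; among those counted, this step lies inside that span. For a further step in this class, the reaction energy at B3LYP-D3(BJ)/def2-SVP is estimated as the one at B3LYP/def2-SVP less 8.1 kcal/mol, usually to within 1.7 kcal/mol, that span's farthest reach from its median; the margin is on the shift between the two levels alone, not on how accurate either level is. Applied to this step, the rule turns -67.0 kcal/mol into -75.1 kcal/mol (less 8.1 kcal/mol), against -75.7 kcal/mol at B3LYP-D3(BJ)/def2-SVP, 0.6 kcal/mol away, inside the margin.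

How often such an estimate holds was counted on some computed cases of the class; for further cases it may hold less often.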